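Take the step as drawn, `COc1cccc([C:3](=[CH2:6])[CH2:9][S@+:4](C)[CH2-:8])c1>>COc1cccc([C:3]([CH2:6][CH2:8][S:4]C)=[CH2:9])c1`, and read off what sits at its reacting atoms. On C3 you find a phenyl ring with a methoxy group meta to C3, a double bond to the methylene carbon C6 and a single bond to the methylene carbon C9. As drawn, from left to right, this step is a [2,3]-sigmatropic rearrangement of an allylic sulfonium or ammonium ylide.

What is the molecule on the left? It is a sulfonium ylide with no net charge: S4 carries a formal positive charge and holds a methyl group, C9 and C8, and C8 is a methylene carbon with a formal negative charge. And the molecule on the right? It is a thioether with no formal charges: S4 holds the methyl group and C8, and the two-carbon chain of C8 and C6 links it to C3. What is new on the product side? C6-C8 forms, joining the carbanion carbon of the ylide to the methylene end of the alkene. What is gone? C9-S4 breaks, and C9 has sulfur on it no longer. C3-C9 rises to a double bond and C6-C3 drops to a single bond, which leaves C9 as the methylene end of the new alkene. The transition state has C3, C6, C8, S4 and C9 in a ring of five atoms.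

One set of geometries, optimised at B3LYP-D3(BJ)/def2-SVP, serves both levels; electronic energies in the gas phase are used throughout; reaction energies are differences between the reactant and the product, each at its lowest located minimum. This step's reaction energy reads -55.1 kcal/mol at B3LYP-D3(BJ)/def2-SVP and -48.9 kcal/mol at B3LYP-D3(BJ)/def2-TZVP; that is a shift of +6.2 kcal/mol. Within the class, over 67 counted steps, the median shift is +5.5 kcal/mol, with eight of ten between +1.5 kcal/mol and +6.6 kcal/mol; this step is among those counted and lies inside that span. With a further step of this class in hand, the class's rule gives that step's reaction energy at B3LYP-D3(BJ)/def2-TZVP as the one at B3LYP-D3(BJ)/def2-SVP plus 5.5 kcal/mol, allowing 4.0 kcal/mol (how far that span reaches from its median); that margin is on the change of level alone; a margin of more than half the median (4.0 kcal/mol on 5.5 kcal/mol) leaves the sign of the shift settled in eight cases of ten and its size open between +1.5 kcal/mol and +6.6 kcal/mol: what carries over is which way, not how far. For this step the rule yields -55.1 kcal/mol plus 5.5 kcal/mol, that is -49.6 kcal/mol; the calculation at B3LYP-D3(BJ)/def2-TZVP has -48.9 kcal/mol, 0.7 kcal/mol away, inside the margin; the rule aside, 6.2 kcal/mol separates the value at B3LYP-D3(BJ)/def2-SVP from the value at B3LYP-D3(BJ)/def2-TZVP.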